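Start with what the forecaster could see, and what it could not. It had the two drawn molecules, the product, the list of bonds that change, and the question. It had no number of any calculation. You are in the same position for a moment, so look at the drawing with me: `N#CC[N:4]=[N+:7]=[N-:8].C/[CH:1]=[CH:2]/[N+](=O)[O-]>>C[C@H:1]1[N:8]=[N:7][N:4](CC#N)[C@@H:2]1[N+](=O)[O-]`.

What is on the page? Partner A is `N#CC[N:4]=[N+:7]=[N-:8]`, which bears N4, N7 and N8, and partner B is `C/[CH:1]=[CH:2]/[N+](=O)[O-]`, which bears C1 and C2. Three nitrogens stand in a row in the azide, and N4 carries the cyanomethyl group. In the alkene C2 carries the nitro group and C1 carries the methyl group. In the product N4-C2 is a new bond and N8-C1 is a new bond. The product ring, as drawn, has five members. C2-C1 and N4-N7 each drop to a single bond in the drawing.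

Now the reasoning from the structures alone. The forecaster pictured a cycloaddition in which both new bonds would develop in one step but unequally. It reasoned that C1 should be the site of the alkene where the main orbital interaction is concentrated. It reasoned that the terminal nitrogen would therefore bind tightly there, so N8-C1 should be the shorter contact. The forecaster thought that the cyanomethyl group would weaken N4 as a donor and that this would delay N4-C2. On the energy, the forecaster judged alkyl azides to be sluggish and expected the cyanomethyl group to make this one more sluggish still. It thought the nitro group would help, while it expected the methyl group on C1 to resist where the tighter contact forms. The forecaster argued that the conjugation of the alkene and the delocalisation of the linear azide would have to be given up before the new bonds could pay anything back. With both contacts expected to be long, the forecaster concluded that the transition state should be early.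

What does the saddle point look like? The reacting atoms form a ring of five atoms there, and the optimised structure carries a single imaginary frequency of 404i cm-1. Take the contact at the substituted nitrogen: the geometry has N4-C2 at 2.12 Å at the transition state. On that distance, the forecast of 2.40 Å for N4-C2 is 0.28 Å longer than the calculated value. And the contact at the terminal nitrogen? There you find N8-C1 at 2.03 Å. The forecast of 2.10 Å for N8-C1 is 0.07 Å longer than the calculated value and counts as a hit. For scale, the finished ring has N4-C2 at 1.42 Å at the product end of the path and N8-C1 at 1.48 Å.

Lengths are one ruler; bond orders are another. A word on definitions: the bond orders are of Wiberg's kind, in the IAO basis and the charges are IAO charges, at B3LYP-D3(BJ)/def2-SVP. With that ruler, N4-C2 has covered 33% of the way to its product bond order at the transition state, and N8-C1 has covered 43% of the way to its product bond order. The old bonds can be read the same way: the calculation finds a C2-C1 bond order of 1.43 and an N7-N8 bond order of 2.09. To put one figure on the pair of new bonds, on average the two forming bonds stand at 38% of their change in bond order. Where on the path does that place the saddle point? The blind forecast that the transition state would be early holds: this is an early transition state.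

How high is the climb? You need the convention before any energy: barriers are counted from the separated molecules; unless something else is named they are given in electronic energy, in the gas phase, at ωB97M-V/def2-TZVP//B3LYP-D3(BJ)/def2-SVP. It helps to see what the climb is made of, and the geometry's own level has a decomposition: the 24.4 kcal/mol of electronic energy to distort partner A, the 9.6 kcal/mol of electronic energy to distort partner B and the electronic interaction energy of -21.6 kcal/mol between them add up to the barrier of 12.4 kcal/mol in electronic energy above the separated molecules at B3LYP-D3(BJ)/def2-SVP in the gas phase. Which partner pays for the bending? Here the electronic distortion energy of partner A at B3LYP-D3(BJ)/def2-SVP in the gas phase, 24.4 kcal/mol, is larger than that of partner B, 9.6 kcal/mol. The end of the path is given by a reaction energy in electronic energy between the separate, relaxed molecules of the two sides at ωB97M-V/def2-TZVP//B3LYP-D3(BJ)/def2-SVP in the gas phase that comes to -33.3 kcal/mol. A change of functional on the same structures moves the figure, and one example is a 20.7 kcal/mol barrier in electronic energy above the separated molecules at M06-2X/def2-TZVP//B3LYP-D3(BJ)/def2-SVP in the gas phase. The climb that you asked about comes out as an 18.7 kcal/mol barrier in electronic energy above the separated molecules at ωB97M-V/def2-TZVP//B3LYP-D3(BJ)/def2-SVP in the gas phase. For the height of the barrier, then, the blind forecast of 20.0 kcal/mol for the barrier in electronic energy above the separated molecules at ωB97M-V/def2-TZVP//B3LYP-D3(BJ)/def2-SVP in the gas phase lies 1.3 kcal/mol over the calculated value and counts as a hit.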